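The question is how high the barrier is on each of the four paths by which a diene and an aldehyde can add to each other, and what distinguishes their transition states.

The diene `C/[CH:9]=[CH:4]/[CH:5]=[CH:2]/Cl` carries a methyl group on C9 and a chlorine on C2, the two ends of its chain, with C4 and C5 as its inner carbons. The aldehyde `CC(=O)OC[CH:3]=[O:1]` has its carbonyl in C3 and O1, and C3 bears the acetoxymethyl group. Two bonds form on every path, and each end of the diene must bond to one end of the carbonyl, which leaves a fork. Paths 3 and 4 join C2 to C3 and C9 to O1, as in `C/[CH:9]=[CH:4]/[CH:5]=[CH:2]/Cl.CC(=O)OC[CH:3]=[O:1]>>CC(=O)OC[C@H:3]1[C@@H:2](Cl)[CH:5]=[CH:4][C@@H:9](C)[O:1]1`. Paths 1 and 2 join C9 to C3 and C2 to O1, as in `C/[CH:9]=[CH:4]/[CH:5]=[CH:2]/Cl.CC(=O)OC[CH:3]=[O:1]>>CC(=O)OC[C@H:3]1[C@@H:9](C)[CH:4]=[CH:5][C@@H:2](Cl)[O:1]1`. In all four, C3-O1 drops to a single bond, C2-C5 and C4-C9 drop to single bonds, and C4-C5 rises to a double bond. Each pair then divides by name, with endo and exo referring to the acetoxymethyl group. Path 3 is endo and gives the product `CC(=O)OC[C@@H]1O[C@H](C)C=C[C@@H]1Cl`. Path 1 is endo and gives the product `CC(=O)OC[C@@H]1O[C@H](Cl)C=C[C@@H]1C`. Path 2 is exo and gives the product `CC(=O)OC[C@H]1O[C@H](Cl)C=C[C@@H]1C`. Path 4 is exo and gives the product `CC(=O)OC[C@@H]1O[C@@H](C)C=C[C@H]1Cl`. At each transition state the reacting atoms form a ring of six atoms.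

One would expect the aldehyde to be the electron-poor partner, with C3 as its more electrophilic end seeking the diene terminus of highest electron density. The forecaster reasoned that the methyl group would push density to C2 and that the chlorine would raise it at C9 much less. C2 should then be the richer terminus, and the carbon-carbon bond should go there. The forecaster thought that the carbon taking up O1 would tolerate partial positive character better when it carried the methyl group. The forecaster expected that paths 1 and 2 would therefore lie above paths 3 and 4. The forecaster expected that each exo path would lie slightly below its endo partner, since the flexible acetoxymethyl group would offer little stabilisation in the endo arrangement. The forecaster judged that the barriers would rise in the order path 4, path 3, path 2, path 1.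

Energies are given in electronic energy at ωB97M-V/def2-TZVP//B3LYP-D3(BJ)/def2-SVP in the gas phase and a barrier is counted from the separated molecules, unless something else is named. The blind forecast that the barriers would rise in the order path 4, path 3, path 2 and path 1 holds as far as the calculation tells them apart: in rising order of the barrier in electronic energy above the separated molecules at ωB97M-V/def2-TZVP//B3LYP-D3(BJ)/def2-SVP in the gas phase: path 3, 20.4 kcal/mol, and path 4, 21.0 kcal/mol, about the same; path 1, 23.1 kcal/mol, and path 2, 24.1 kcal/mol, about the same.

Now the four transition states, in turn. By bond order is meant the Wiberg bond order in the IAO basis, at B3LYP-D3(BJ)/def2-SVP.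

Path 3 makes C2-C3 and C9-O1. C2-C3 has made 48% of its change in bond order at the transition state of path 3, and C9-O1 has made 36% of its change in bond order. On average the two forming bonds stand at 42% of their change in bond order, alongside a synchronicity of 0.86 at the transition state of path 3.

Path 1 makes the other pair of bonds, C9-C3 and C2-O1. C9-C3 has made 50% of its change in bond order at the transition state of path 1, and C2-O1 has made 32% of its change in bond order. At the transition state of path 1, C2-O1 is less advanced than C9-C3. On average the two forming bonds stand at 41% of their change in bond order at the transition state of path 1, alongside a synchronicity of 0.78 at the transition state of path 1.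

Path 2 makes the same two bonds as path 1. C9-C3 has made 51% of its change in bond order at the transition state of path 2, and C2-O1 has made 33% of its change in bond order. At the transition state of path 2, C9-C3 is further along than C2-O1. On average the two forming bonds stand at 42% of their change in bond order at the transition state of path 2, alongside a synchronicity of 0.79 at the transition state of path 2.

Path 4 makes the same two bonds as path 3. C2-C3 has made 49% of its change in bond order at the transition state of path 4, and C9-O1 has made 36% of its change in bond order. On average the two forming bonds stand at 42% of their change in bond order, alongside a synchronicity of 0.84 at the transition state of path 4.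

As for their place along the path, the transition state is central in all four paths.

The verdict starts from the two paths that join C2 to C3. The barrier in electronic energy above the separated molecules at ωB97M-V/def2-TZVP//B3LYP-D3(BJ)/def2-SVP in the gas phase of path 4 and that of path 3 lie 0.6 kcal/mol apart, which counts as about the same. Path 3 and path 4 lie too close to name a winner. Beside path 1, the barrier in electronic energy above the separated molecules at ωB97M-V/def2-TZVP//B3LYP-D3(BJ)/def2-SVP in the gas phase of path 3 lies 2.7 kcal/mol below that of path 1. Beside path 2, the barrier in electronic energy above the separated molecules at ωB97M-V/def2-TZVP//B3LYP-D3(BJ)/def2-SVP in the gas phase of path 3 lies 3.7 kcal/mol below that of path 2. The series as a whole spans a range of 3.7 kcal/mol between the lowest and the highest value of the barrier in electronic energy above the separated molecules at ωB97M-V/def2-TZVP//B3LYP-D3(BJ)/def2-SVP in the gas phase in the series.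

Now the products: in rising order of the reaction energy in electronic energy between the separate, relaxed molecules of the two sides at ωB97M-V/def2-TZVP//B3LYP-D3(BJ)/def2-SVP in the gas phase: path 2, -32.0 kcal/mol; path 3, -30.0 kcal/mol; path 4, -28.6 kcal/mol, and path 1, -28.3 kcal/mol, about the same.

Does the reaction energy go along with the barrier here?

Among the four paths, in two of the three pairs that differ in both, the lower barrier in electronic energy above the separated molecules at ωB97M-V/def2-TZVP//B3LYP-D3(BJ)/def2-SVP in the gas phase goes with the higher reaction energy between the separate, relaxed molecules of the two sides, in the other one with the lower: the two do not go one way together; in one further pair the barrier differs though the reaction energy does not.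

One more set of numbers remains. The calculation gives path 3 a 13.9 kcal/mol barrier in electronic energy above the separated molecules at B3LYP-D3(BJ)/def2-SVP in the gas phase on path 3. Path 1 has a 17.6 kcal/mol barrier in electronic energy above the separated molecules at B3LYP-D3(BJ)/def2-SVP in the gas phase on path 1. Path 2 has a 17.2 kcal/mol barrier in electronic energy above the separated molecules at B3LYP-D3(BJ)/def2-SVP in the gas phase on path 2. Path 4 has a 13.9 kcal/mol barrier in electronic energy above the separated molecules at B3LYP-D3(BJ)/def2-SVP in the gas phase on path 4.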